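I begin with the drawn step: `c1c(OC[CH:2]=[CH2:4])[c:8]c2c3c1CCCc3c1Cn3c(cc4[C@@](O)(CC)C(=O)OCc4c3=O)-c1n2>>C1(OCc2c(cc3-c4nc5[c:8]6[C@@H:2]([CH2:4])COc6cc6c5c(c4Cn3c2=O)CCC6)[C@@]1(O)CC)=O`. C8 is an aromatic ring carbon with no hydrogen on it, and it carries the radical in the reactant. One neighbour of C8 is a ring-fusion carbon bonded to the ring nitrogen. The other neighbour bears the allyloxy oxygen. From that oxygen I count a methylene carbon, then C2, which bears one hydrogen and is double-bonded to the terminal C4. C4 bears two hydrogens.

This is a five-membered ring closure by an aryl radical onto an allyl group.

I list the changes. C2-C8 forms. C4-C2 becomes single. No bond is drawn as broken. In the product, C2 bears a hydrogen and sits in the new ring, and C4 is a methylene group that carries the radical.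

Two questions come next. How far apart are C2 and C8 at the transition state? How much has the double bond stretched there? The computed structure shows C2-C8 at 2.33 Å in the transition structure, beside a C4-C2 distance of 1.34 Å in the transition structure. I put the same pair of carbons in the other two pictures: C4-C2 at 1.32 Å at the start of the path, and C4-C2 at 1.49 Å at the path's end. The new bond stands with C2-C8 of length 1.52 Å at the product end of the path.

Now I turn to energies, and I fix the convention: barriers start from the path's first minimum, in gas-phase electronic energy. OrbMol v2 (a neural network potential) provided the energies and structures.

How high is the climb? I get a 2.1 kcal/mol barrier. Where does the step finish? The calculation puts it at a -35.5 kcal/mol reaction energy, from the first minimum to the last. The path was traced from a single starting conformer. The potential stands in for ωB97M-V with def2-TZVPD.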